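`CC(=O)[C:9]#[N+:1][O-:7].CS(=O)(=O)[C:5](C)=[CH2:6]`

Two bonds have to be made: C9-C6 forms and O7-C5 forms. No bond of the drawn structures is broken outright. The partners are `CC(=O)[C:9]#[N+:1][O-:7]`, in which C9 carries an acetyl group and is tied by a triple bond to N1, which in turn holds O7, and `CS(=O)(=O)[C:5](C)=[CH2:6]`, in which C5 bears a methyl group and a methylsulfonyl group and C6 is a plain methylene end. The product is `CC(=O)[C:9]1=[N:1][O:7][C@@:5](C)(S(C)(=O)=O)[CH2:6]1`. As drawn, C9-N1 drops to a double bond and C6-C5 drops to a single bond. The formal charges on N1 and O7 are gone in the product. The ring of the product has five members: C9, N1, O7, C5 and C6. The same five reacting atoms make up the ring of the transition state.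

The structures leave several questions open. How high is the barrier? Where on the path does the transition state lie? Do the two new bonds change together or one after the other? Does the path pass through one stage or through several?

Two conventions are needed for the answers. For the energies, barriers are counted from the complex of the two partners; unless something else is named they are given in electronic energy, in the gas phase, at B3LYP-D3(BJ)/def2-SVP. For the bonds, bond orders are Wiberg bond orders in the IAO basis and charges are IAO charges.

The walk along the path starts at the reactant end, where the thing to look at is the distance between the two pairs of atoms that are to be joined. In the calculation, at 2% of the stretch of the path in which the bonds change the electronic energy at B3LYP-D3(BJ)/def2-SVP in the gas phase is 11.2 kcal/mol above the complex of the two partners, with C9-C6 at 2.56 Å (bond order 0.06), O7-C5 at 2.68 Å (0.04).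

The next thing to look for is the top of the energy profile. The climb comes out as a 16.1 kcal/mol barrier in electronic energy above the complex of the two partners at B3LYP-D3(BJ)/def2-SVP in the gas phase. A single-point energy on the same geometries yields an 18.8 kcal/mol barrier in electronic energy above the complex of the two partners at ωB97M-V/def2-TZVP//B3LYP-D3(BJ)/def2-SVP in the gas phase. As to its place, the transition state lies at 31% of the stretch of the path in which the bonds change. Judged by how far the bond changes have come, the transition state is early.

Beyond the top, attention turns to the pace of each new bond taken by itself. For the carbon-carbon bond, C9-C6 is half changed at 43% of the stretch of the path in which the bonds change. For the bond from oxygen to the substituted carbon, O7-C5 is half changed at 60% of that stretch. As for the number of stages, the path has a single stage.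

What remains is the product end, where the ring atoms and the energy are to be inspected once again. The computed path shows that at 98% of the stretch of the path in which the bonds change the electronic energy at B3LYP-D3(BJ)/def2-SVP in the gas phase is 26.5 kcal/mol below the complex of the two partners, with C9-C6 at 1.54 Å (bond order 0.98), O7-C5 at 1.62 Å (0.82).

The question of sequence is settled by following the bond orders over the whole stretch: along the path C9-C6 changes before O7-C5.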